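Notes to self on one ketene and one fluoroalkyne. Both paths start from the same pair, the ketene `O=[C:4]=[C:5](Cl)Cl` and the alkyne `CC[C:8]#[C:9]F`, and both end in a four-membered ring that holds a carbonyl group, a carbon with two chlorines, and a ring double bond carrying the ethyl group and the fluorine.

Labels matter here. In the ketene, C4 is the carbonyl carbon and C5 carries both chlorines. In the alkyne, C8 carries the ethyl group and C9 the fluorine. Whichever way the pair joins, C5-C4 drops to a single bond, and C8-C9, drawn triple in the alkyne, is drawn double in the ring.

The fork is about which end meets which. The lighter-group carbon to carbonyl carbon path is `O=[C:4]=[C:5](Cl)Cl.CC[C:8]#[C:9]F>>CC[C:8]1=[C:9](F)[C:4](=O)[C:5]1(Cl)Cl`, where C4-C9 and C5-C8 form. The heavier-group carbon to carbonyl carbon path is `O=[C:4]=[C:5](Cl)Cl.CC[C:8]#[C:9]F>>CC[C:8]1=[C:9](F)[C:5](Cl)(Cl)[C:4]1=O`, where C4-C8 and C5-C9 form. In one product C9, with its fluorine, is bonded to the carbonyl carbon; in the other it is bonded to the carbon with the two chlorines.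

Open questions. How high is each barrier from the shared starting pair? At each transition state, how far have the new bonds come, and which of them has come further? How evenly do they grow? What charges do the alkyne carbons carry?

The conventions come next. By bond order is meant the Wiberg bond order in the IAO basis, by charge the IAO charge, at B3LYP-D3(BJ)/def2-SVP. What do the two transition states have in common? The transition state is early in both paths, and the two paths are about the same in the charge on C5 and the charge on C4, all at the transition state.

Now the energies: here the level is ωB97M-V/def2-TZVP//B3LYP-D3(BJ)/def2-SVP in the gas phase, energies are told in electronic energy and a barrier is measured from the separated molecules, save where something else is named. For the two ring products, the calculation finds that the reaction energy in electronic energy between the separate, relaxed molecules of the two sides at ωB97M-V/def2-TZVP//B3LYP-D3(BJ)/def2-SVP in the gas phase on the heavier-group carbon to carbonyl carbon path, -71.6 kcal/mol, and that on the lighter-group carbon to carbonyl carbon path, -71.4 kcal/mol, are about the same.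

How high is the way to each ring? From the heavier-group carbon to carbonyl carbon path to the lighter-group carbon to carbonyl carbon path the barrier in electronic energy above the separated molecules at ωB97M-V/def2-TZVP//B3LYP-D3(BJ)/def2-SVP in the gas phase goes down by 4.4 kcal/mol, from 17.9 kcal/mol to 13.5 kcal/mol. On that gap, the lighter-group carbon to carbonyl carbon path is favoured over the heavier-group carbon to carbonyl carbon path, of the paths computed. A second pair of barrier numbers belongs in these notes too: the barrier in electronic energy above the separated molecules at B3LYP-D3(BJ)/def2-SVP in the gas phase on the heavier-group carbon to carbonyl carbon path, 10.8 kcal/mol, is higher than that on the lighter-group carbon to carbonyl carbon path, 8.3 kcal/mol.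

Now the transition states side by side, one question at a time. How far have the new bonds come on each path? C4-C9 is further along than C5-C8 at the transition state of the lighter-group carbon to carbonyl carbon path, and on average the two forming bonds stand at 21% of their change in bond order at the transition state of the lighter-group carbon to carbonyl carbon path. Over on the other path, at the transition state of the heavier-group carbon to carbonyl carbon path, C5-C9 is less advanced than C4-C8, and on average the two forming bonds stand at 39% of their change in bond order at the transition state of the heavier-group carbon to carbonyl carbon path. Set next to each other, the mean share of their change in bond order that the two forming bonds have made at the transition state of the lighter-group carbon to carbonyl carbon path, 21%, is smaller than that at the transition state of the heavier-group carbon to carbonyl carbon path, 39%.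

How evenly do the two new bonds grow within each path? The synchronicity at the transition state of the heavier-group carbon to carbonyl carbon path, 0.39, is larger than that at the transition state of the lighter-group carbon to carbonyl carbon path, 0.30.

The alkyne carbons come next. One path shows C9 with a charge of 0.25 e at the transition state of the lighter-group carbon to carbonyl carbon path, beside C8 with a charge of 0.01 e. The other shows C9 with a charge of 0.35 e at the transition state of the heavier-group carbon to carbonyl carbon path, beside C8 with a charge of -0.05 e.

And the mean share of bond change at the transition state: does it go along with the barrier here?

In this pair the lower barrier in electronic energy above the separated molecules at ωB97M-V/def2-TZVP//B3LYP-D3(BJ)/def2-SVP in the gas phase goes with the smaller mean share of their change in bond order that the two forming bonds have made at the transition state.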